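`CC(=O)OC[C:6](/[CH:5]=[CH:9]/COC[CH:7]=[CH2:2])=[CH2:1]`

Consider first what sits on the reacting atoms. C6 carries an acetoxymethyl group and is double-bonded to a terminal methylene, C1. C6 is also joined to C5, and C5 is double-bonded to C9. From C9 runs a three-atom chain of a methylene, an ether oxygen and a second methylene, and this chain ends at C7, the inner carbon of a vinyl group whose outer carbon is C2. The reaction as drawn is `CC(=O)OC[C:6](/[CH:5]=[CH:9]/COC[CH:7]=[CH2:2])=[CH2:1]>>CC(=O)OC[C:6]1=[CH:5][C@H:9]2COC[C@H:7]2[CH2:2][CH2:1]1`.

The step drawn here, read from left to right, is an intramolecular Diels-Alder reaction. The diene spans C1, C6, C5 and C9, and the dienophile is the vinyl group C7 and C2. C9-C7 forms and C1-C2 forms. C5-C6 rises to a double bond. Each of C9-C5, C6-C1 and C7-C2 drops to a single bond. The product as drawn has a six-membered ring fused to a five-membered ring that contains the ether oxygen.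

From these structures one would expect no strong electronic polarisation, since the forecaster saw both diene and dienophile as unactivated. The forecaster reasoned that the step should run in one stage, through a single transition state and with no intermediate. The forecaster argued that the short tether would force the two new bonds out of step, with C9-C7 changing before C1-C2. The plain terminal alkene should give a barrier without electronic help, and the tether should lower it somewhat. The forecaster judged that moderate exothermicity would place the transition state central along the path.

Turning to the calculation, what follows is electronic energy at B3LYP-D3(BJ)/def2-SVP in the gas phase wherever nothing else is named, with each barrier counted from the minimum at the reactant end of the path. By bond order is meant the Wiberg bond order in the IAO basis, by charge the IAO charge.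

Where does the transition state lie? The transition state comes at 45% of the stretch of the path in which the bonds change. Look next to C9-C7 and C1-C2: at 45% of the stretch of the path in which the bonds change the electronic energy at B3LYP-D3(BJ)/def2-SVP in the gas phase is 14.7 kcal/mol above the minimum at the reactant end of the path, with C9-C7 at 2.32 Å (bond order 0.29), C1-C2 at 2.21 Å (0.38). The climb to this saddle point comes to a barrier of 14.7 kcal/mol in electronic energy above the minimum at the reactant end of the path at B3LYP-D3(BJ)/def2-SVP in the gas phase. Beside it stands a barrier of 20.3 kcal/mol in electronic energy above the minimum at the reactant end of the path at ωB97M-V/def2-TZVP//B3LYP-D3(BJ)/def2-SVP in the gas phase. The blind forecast of 25.0 kcal/mol for the barrier in electronic energy above the minimum at the reactant end of the path at B3LYP-D3(BJ)/def2-SVP in the gas phase lies 10.3 kcal/mol over the calculated value. As for the place of the saddle point on the path, the blind forecast that the transition state would be central does not hold: judged by how far the bond changes have come, the transition state is early.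

Do C9-C7 and C1-C2 change together or one after the other? C9-C7 is half changed at 57% of the stretch of the path in which the bonds change, and C1-C2 is half changed at 52% of that stretch. The blind forecast that C9-C7 would change before C1-C2 along the path stays open: the calculation does not settle it.

Now the course of the whole path. The forecast that the path would run in one stage holds: along the path the bonds change in one stage.

Then C9-C7 and C1-C2 once more: at 76% of the stretch of the path in which the bonds change the electronic energy at B3LYP-D3(BJ)/def2-SVP in the gas phase is 4.8 kcal/mol below the minimum at the reactant end of the path, with C9-C7 at 1.99 Å (bond order 0.74), C1-C2 at 1.82 Å (0.86). At 76% of that stretch the path is not yet at its end: the energy there lies 35.9 kcal/mol above the minimum at the product end of the path. The calculation gives a reaction energy of -40.7 kcal/mol in electronic energy between the minima at the two ends of the path at B3LYP-D3(BJ)/def2-SVP in the gas phase.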